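Start at the central carbon of the carbodiimide `[C:9](=[N:8]c1ncco1)=[N:3]c1ncco1`: C9 carries no hydrogen and no carbon, only N8 and N3, with a double bond to each. N8 and N3 each carry an oxazole ring, attached through the ring carbon that lies between the ring oxygen and the ring nitrogen. Each of these rings has five atoms. The other partner is formic acid `[O:4]=[CH:2][OH:1]`, in which C2 carries one hydrogen, the carbonyl oxygen O4 and the hydroxyl oxygen O1, with H1 on O1. With the reacting atoms labelled, the step reads `c1coc([N:8]=[C:9]=[N:3]c2ncco2)n1.[O:4]=[CH:2][OH:1]>>c1coc([NH:8]/[C:9](=[N:3]/c2ncco2)[O:4][CH:2]=[O:1])n1`. As drawn, from left to right, this step is an addition of a carboxylic acid to a carbodiimide over a ring of six, giving the O-acylisourea. The carbonyl oxygen of the acid bonds to the central carbon of the carbodiimide: C9-O4 forms. H1 passes from O1 to N8: O1-H1 breaks and N8-H1 forms. Both nitrogens carry the same ring, and the drawing puts H1 on N8. N8-C9 drops to a single bond, and N8 in the product `[O:1]=[CH:2][O:4]/[C:9](=[N:3]\c1ncco1)[NH:8]c1ncco1` bears the former H1, its oxazole ring and C9. Inside the acid the two oxygens swap roles: O4-C2 drops to a single bond and C2-O1 rises to a double bond, leaving O1 as the carbonyl oxygen of a formyl group on O4. In the product, C9 is bonded to three heteroatoms, O4, N8 and N3, and to nothing else. One level serves throughout, B3LYP-D3(BJ)/def2-SVP, and the energies are electronic; the zero of every barrier is the separated molecules; nothing was optimised in a solvent model: the gas-phase geometries are kept, and the energy in such a model is computed on them as they are. In a conductor-like polarizable continuum model of acetonitrile this step's barrier is 7.6 kcal/mol; in the SMD (solvation model based on density) continuum model of acetonitrile it is 8.6 kcal/mol; the shift with the change of model is +1.0 kcal/mol. With 69 steps of this class counted, the shifts centre on a median of +0.8 kcal/mol, with eight of ten inside +0.5 kcal/mol to +1.2 kcal/mol; this step, itself not counted, lies within that span. If a further step of this class is in question, the class's rule gives that step's barrier in the SMD model of acetonitrile as the one in the conductor-like model of acetonitrile plus 0.8 kcal/mol; the margin on that is 0.4 kcal/mol, the farthest that the span runs from its median; the margin speaks of the shift alone and leaves open whether either model is right. On the present step 7.6 kcal/mol plus 0.8 kcal/mol comes out at 8.4 kcal/mol, while the SMD model of acetonitrile gives 8.6 kcal/mol; the two lie 0.2 kcal/mol apart, inside the margin; with nothing added the gap would be 1.0 kcal/mol. On the same geometries the more reliable ωB97M-V/def2-TZVP puts this step's gas-phase barrier 5.8 kcal/mol higher than B3LYP-D3(BJ)/def2-SVP does.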